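`COC(=O)O[B:6](OC(=O)OC)[C@H:9]1[CH:4]=[CH:2][CH:3]=[CH:5]1`

Boron B6 carries two methyl carbonate groups, each tied on through an oxygen. The ring has five carbons. B6 sits on C9, the one ring carbon with no double bond. C4 and C5 flank C9, and each starts a double bond: C4 to C2, C5 to C3. C2 and C3 are joined by a single bond.

The step as drawn is `COC(=O)O[B:6](OC(=O)OC)[C@H:9]1[CH:4]=[CH:2][CH:3]=[CH:5]1>>COC(=O)O[B:6](OC(=O)OC)[C@@H:4]1[CH:9]=[CH:5][CH:3]=[CH:2]1`. The step drawn here, read from left to right, is a [1,5]-sigmatropic shift of a boryl group around a cyclopentadiene ring. The molecules on the two sides of this step are the same, though atoms have changed places: the step is degenerate.

Reading the drawing, B6-C4 forms and B6-C9 breaks. C9-C5 rises to a double bond and C2-C3 rises to a double bond. C4-C2 drops to a single bond and C3-C5 drops to a single bond.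

From these structures the forecaster pictured boron bridging C9 and C4 with a partial bond to each. The forecaster reasoned that the empty p orbital on boron would take up density from the ring as the old bond loosened. It reasoned that oxygen lone pairs would partly fill that orbital and push the barrier up. It thought that the carbonyl groups would pull density back from those oxygens and keep the boron fairly acidic. The forecaster therefore expected a barrier somewhat above that of a boron carrying only carbon groups. The forecaster argued that two identical ends would place the transition state midway. It concluded that the two bond changes would run together. It expected a single stage through one transition state with no intermediate.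

To put numbers on the path, energies are given in electronic energy at B3LYP-D3(BJ)/def2-SVP in the gas phase, unless something else is named, and a barrier is counted from the minimum at the reactant end of the path. Throughout, by bond order is meant the Wiberg bond order in the IAO basis, by charge the IAO charge.

The bonds to watch are the two at boron, B6-C4 and B6-C9. 26% into the stretch of the path in which the bonds change, the electronic energy at B3LYP-D3(BJ)/def2-SVP in the gas phase stands at 4.6 kcal/mol above the minimum at the reactant end of the path; B6-C4 is 2.04 Å long (bond order 0.23), B6-C9 is 1.61 Å long (0.81).

Where does the transition state lie? The transition state comes at 50% of the stretch of the path in which the bonds change. The blind forecast that the transition state would be central holds: judged by how far the bond changes have come at the transition state, 54% on average (under 40% early, over 60% late), the transition state is central; the per cent of the stretch says where it lies on the way, which is another measure.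

How high is the barrier? The calculation gives a barrier of 8.8 kcal/mol in electronic energy above the minimum at the reactant end of the path at ωB97M-V/def2-TZVP//B3LYP-D3(BJ)/def2-SVP in the gas phase. Beside it stands a barrier of 8.6 kcal/mol in electronic energy above the minimum at the reactant end of the path at B3LYP-D3(BJ)/def2-SVP in the gas phase. The blind forecast of 16.0 kcal/mol for the barrier in electronic energy above the minimum at the reactant end of the path at B3LYP-D3(BJ)/def2-SVP in the gas phase came out 7.4 kcal/mol too high.

Do B6-C4 and B6-C9 change together or one after the other? The blind forecast that the two bonds would change together along the path is left without a verdict here.

On the profile as a whole, the forecast that the path would run in one stage holds: the path runs in one stage.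

Now the other side of the top, with B6-C4 and B6-C9 again in view. 98% into the stretch of the path in which the bonds change, the electronic energy at B3LYP-D3(BJ)/def2-SVP in the gas phase stands at 3.0 kcal/mol above the minimum at the reactant end of the path; B6-C4 is 1.59 Å long (bond order 0.87), B6-C9 is 2.28 Å long (0.12). The point at 98% of that stretch is not the path's end: its energy stands 2.7 kcal/mol above the minimum at the product end of the path. The step has a reaction energy in electronic energy between the minima at the two ends of the path at B3LYP-D3(BJ)/def2-SVP in the gas phase that comes to 0.3 kcal/mol.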